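`C/[C:9](=[CH:8]/[C:4](c1ccccc1Cl)=[O:5])[O:6][CH:1]=O`

A formyl group on O6, a methyl group on C9 and a chlorophenyl ring on C4 are the groups around the reacting atoms of `C/[C:9](=[CH:8]/[C:4](c1ccccc1Cl)=[O:5])[O:6][CH:1]=O>>C[C:9](/[CH:8]=[C:4](/c1ccccc1Cl)[O:5][CH:1]=O)=[O:6]`. In the reactant, C1 is the formyl carbon: it carries one hydrogen and a doubly bonded oxygen without a label, and its single bond to O6 makes the group a formate ester. O6 in turn stands on C9, an alkene carbon that also bears the methyl group and is doubly bonded to C8. C8 carries one hydrogen and links C9 to C4, the carbon of a ketone, whose oxygen is O5. The phenyl ring on C4 has its chlorine on the ring carbon next to the point of attachment. As drawn, O6 and C4 stand cis across the double bond between C9 and C8. The short chain of C9, C8 and C4 thus holds an ester oxygen at one end and a ketone oxygen at the other. The product shows the same chain with the roles of its ends exchanged: the formyl group stands on O5, C4 is an alkene carbon that keeps its chlorophenyl ring, and C9 with O6 and the methyl group makes up an acetyl group, drawn cis to O5 across the double bond between C8 and C4. Both sides are formate esters of enol forms of one and the same diketone. The formyl group changes its oxygen: O5-C1 forms and O6-C1 breaks. The other four changes lie along the chain: C4-C8 rises to a double bond, C9-O6 rises to a double bond, O5-C4 drops to a single bond, and C8-C9 drops to a single bond. Each number in a solvent rests on single points at the gas-phase geometries, in electronic energy at B3LYP-D3(BJ)/def2-SVP, and is set against the gas phase; the barrier is counted from the minimum at the reactant end of the path; up to 0.5 kcal/mol counts as about the same. The calculation assigns this transfer of the formyl group a barrier of 10.5 kcal/mol in the gas phase. The conductor-like model leaves the barrier unchanged to the tenth of a kcal/mol in acetonitrile and leaves it unchanged to the tenth of a kcal/mol in toluene: both count as about the same as in the gas phase. SMD lowers the barrier by 0.3 kcal/mol in acetonitrile and lowers it by 0.3 kcal/mol in toluene: both count as about the same as in the gas phase. The conductor-like model and SMD lie within 0.5 kcal/mol of each other in the barrier, for each solvent. Charges are IAO charges. The labelled atoms are the formyl carbon C1, the oxygens O5 and O6, and the chain carbons C4, C8 and C9; at them O5-C1 forms, O6-C1 breaks, C4-C8 and C9-O6 rise to double bonds, and O5-C4 and C8-C9 drop to single bonds. Signs aside, the labelled atoms bear about as much charge at the transition state as at the reactant end of the path. Take 100 steps computed alike whose labelled atoms bear about as much charge, signs aside, at the transition state: acetonitrile in the conductor-like model lowers the barrier in 48 of them, leaves it about the same in 35 and raises it in 17; this step is among the 35 with about the same barrier; in SMD acetonitrile leaves this step's barrier about the same.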